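`O[CH:5]([CH3:4])[CH2:1]C[C:7]#[CH:8]`

Both reactants carry a terminal alkyne, a two-carbon tether and a carbinol carbon C5 that bears a methyl group, C4 with H4 on it. In `O[CH:5]([CH3:4])[CH2:1]C[C:7]#[CH:8]` the atom C5 holds one hydroxy group and one hydrogen atom; in `O[C:5](O)([CH3:4])[CH2:1]C[C:7]#[CH:8]` that hydrogen atom is replaced by a second hydroxy group. The varied position is thus on a reacting atom. In both members C5-C1 breaks and C4-H4 breaks, while C8-H4 forms and C1-C7 forms, the reacting atoms making a ring of six at the saddle point. The products are methylenecyclopropane, `C=C1CC1`, and an enol, `C=CO` or `C=C(O)O`.

The forecaster reasoned that two oxygen lone pairs on C5 would weaken the C5-C1 bond in the reactant and would stabilise partial positive character on C5 at the saddle point. It reasoned that a carbon with two oxygen atoms should prefer the planar arrangement, so the transition state should inherit part of that relief. The ring-closing and hydrogen-transfer parts were expected to stay almost unchanged. The hydroxy member was therefore expected to have the lower barrier.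

On the energies, what follows is electronic energy at B3LYP-D3/TZVP in the gas phase wherever nothing else is named, with each barrier counted from the reactant as the data set optimised it on its own. The energies are the RGD1 data set's own, at B3LYP-D3/TZVP; the set assigned each saddle point to its reaction with a trained classifier and reports no path followed from any of them at a DFT level; bond orders and charges are ours, at B3LYP-D3(BJ)/def2-SVP on the data set's geometries. For the two barriers the calculation finds that the barrier in electronic energy at B3LYP-D3/TZVP in the gas phase (above the reactant as the data set optimised it on its own) of the hydroxy member and that of the hydrogen member lie 0.7 kcal/mol apart, which counts as about the same. On the two barriers side by side: the blind forecast that the hydroxy member would have the lower barrier does not hold: the barrier in electronic energy at B3LYP-D3/TZVP in the gas phase (above the reactant as the data set optimised it on its own) for the hydrogen member, 93.8 kcal/mol, and that for the hydroxy member, 94.5 kcal/mol, are about the same.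

The substituent stands on C5. The bond to ask about next is C5-C1. For all shares of change, bond orders are Wiberg bond orders in the IAO basis, at B3LYP-D3(BJ)/def2-SVP on the data set's geometries. The calculation finds that the share of its change in bond order that C5-C1 has made at the transition state of the hydrogen member, 60%, is smaller than that at the transition state of the hydroxy member, 68%, and that C5-C1 at the transition state of the hydrogen member, 2.38 Å, is shorter than that bond at the transition state of the hydroxy member, 2.45 Å. The ring-closing bond shares the atom C1: the share of its change in bond order that C1-C7 has made at the transition state of the hydrogen member, 42%, is smaller than that at the transition state of the hydroxy member, 48%, and C1-C7 at the transition state of the hydrogen member, 2.05 Å, is longer than that bond at the transition state of the hydroxy member, 1.94 Å. The hydrogen atom H4 sits between C4 and C8. On the side of C4, the share of its change in bond order that C4-H4 has made at the transition state of the hydrogen member, 51%, is larger than that at the transition state of the hydroxy member, 40%, and C4-H4 at the transition state of the hydrogen member, 1.36 Å, is longer than that bond at the transition state of the hydroxy member, 1.27 Å. On the side of C8, the share of its change in bond order that C8-H4 has made at the transition state of the hydrogen member, 46%, is larger than that at the transition state of the hydroxy member, 36%, and C8-H4 at the transition state of the hydroxy member, 1.49 Å, is longer than that bond at the transition state of the hydrogen member, 1.36 Å.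

Within the hydrogen member, at the transition state of the hydrogen member, C4-H4 and C8-H4 are about equally far along, and C8-H4 and C1-C7 are about equally far along at the transition state of the hydrogen member. Within the hydroxy member, at the transition state of the hydroxy member, C4-H4 and C8-H4 are about equally far along, while at the transition state of the hydroxy member, C5-C1 is further along than C4-H4. As to position, the transition state is central in both members. For the two product sides the calculation gives that the reaction energy in electronic energy at B3LYP-D3/TZVP in the gas phase (between the molecules of the two sides, each as the data set optimised it on its own) for the hydroxy member, 35.3 kcal/mol, is higher than that for the hydrogen member, 27.7 kcal/mol.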